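`[Pd+:3](<-[P:5](C1CCCCC1)(C1CCCCC1)C1CCCCC1)([c:2]1n2c(=O)[nH]cc(-c3ccccc3)c2nc1)<-[OH:6][B-:4]1([c:1]2ccc(cc2)F)OCCO1`

The fluorophenyl group sits on boron, held there alongside a chelating diol ring, and the fused heteroaryl group, which carries a phenyl substituent, sits on palladium through C2. The step reads `[Pd+:3](<-[P:5](C1CCCCC1)(C1CCCCC1)C1CCCCC1)([c:2]1n2c(=O)[nH]cc(-c3ccccc3)c2nc1)<-[OH:6][B-:4]1([c:1]2ccc(cc2)F)OCCO1>>[Pd:3](<-[P:5](C1CCCCC1)(C1CCCCC1)C1CCCCC1)([c:1]1ccc(cc1)F)([c:2]1cnc2c(-c3ccccc3)c[nH]c(=O)n21)<-[OH:6][B:4]1OCCO1`. In kind, the step is a transmetalation from a bound boronate. Pd3 carries tricyclohexylphosphine through P5, and the hydroxyl oxygen O6 links the metal to boron. At the start C1 is bound to B4 and already reaches the fourth site on Pd3. Pd3-C1 forms and C1-B4 breaks. At the end B4 holds O6 and the two ring oxygens, and O6 stays on Pd3. OrbMol v2 (a neural network potential) supplied coordinates and energies.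

The forecaster, given the drawing alone, read palladium as a cationic centre with a loose extra contact, and judged that the lean of the ipso carbon onto the metal had already done much of the geometric work, leaving a short slide within the ring of Pd3, O6, B4 and C1. It took boron for an electron-rich boronate whose chelating diol oxygens helped release the aryl group, with the para fluorine withdrawing only a little. It pictured B4 flattening towards a neutral borate as C1 crossed, with O6 left as a weak donor opposite C2. Ring strain, the stretch of C1-B4 and an aryl group placed opposite the phosphine still had to cost something, and so it settled on a modest barrier. It called the step clearly downhill, as the charge separation between cationic palladium and anionic boron collapsed in the gas phase and a strong metal-carbon bond formed, with the loss of the boron-carbon bond and weaker oxygen donation taking back part of the gain. At the transition state it pictured Pd3-C1 still longer than its final value and C1-B4 well stretched.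

The calculation comes next, with each verdict placed behind its number. The potential imitates ωB97M-V with def2-TZVPD. At the saddle point C1 stands opposite P5, and O6 opposite C2. Pd3-C1 passes from 2.37 Å through 2.16 Å in the transition state to 2.04 Å. On the forming bond at the saddle point the forecaster named 2.20 Å, which is 0.04 Å too long. C1-B4 is 1.64 Å at the start and 2.00 Å at the saddle point. The guess for the breaking bond at the saddle point, 1.90 Å, turned out 0.10 Å too short. Pd3-O6 goes from 2.10 Å at the start to 2.14 Å in the transition structure, and Pd3-C2 keeps the value 1.97 Å from start to end. At the start the angle Pd3-C1-B4 is 86°, at the transition state 77°. At the saddle point the angle C2-Pd3-O6 comes to 171°; it is 173° at the start and 172° at the end. The scale is gas-phase electronic energy, from the starting minimum, save where noted. The step costs a climb of 11.4 kcal/mol in electronic energy to the saddle point. The barrier belongs to one starting conformer. The guess for the barrier in electronic energy, 10.0 kcal/mol, was 1.4 kcal/mol too low. The thermal correction gives 11.2 kcal/mol as the free energy of activation at 298 K (low modes treated after Grimme). The end lies 2.1 kcal/mol below the start in electronic energy. On the end minus the start in electronic energy the forecaster said -13.0 kcal/mol, which is 10.9 kcal/mol too low. In free energy at 298 K, end minus start is -3.4 kcal/mol. The end then faces a barrier of 13.5 kcal/mol in electronic energy for the way back. No further arrangement of the groups round palladium was computed.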